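Notes to self, one step: `c12c([nH]c3c2c2C(=O)NC(=O)c2c2[c:8]([cH:4][cH:1]c(c23)O)[O:10][C:3](C)(C)[CH:2]=[CH2:6])cccc1>>[C@H:4]1([CH2:6][CH:2]=[C:3](C)C)[C:8](=[O:10])c2c(c3c(c4C(=O)NC(=O)c42)c2ccccc2[nH]3)C(=[CH:1]1)O`.

The forecaster's first thought on seeing these structures: the ring bearing the ether oxygen would lose aromatic stabilisation at the saddle point and should pay for that in energy.

As drawn, the step is the Claisen rearrangement of an allyl aryl ether.

Reading the drawing. In the reactant O10 links the ring carbon C8 to C3. C3 carries two methyl groups and C2, and C2 is double-bonded to the end carbon C6. C4 is the ring neighbour of C8 and bears a hydrogen, and C1 is the next ring carbon along. C3-O10 breaks and C6-C4 forms, so C4 carries the new chain in the product. O10-C8 becomes double, and so does C2-C3. C6-C2 becomes a single bond, as do C8-C4 and C4-C1.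

Back to the forecaster and the height of the barrier. The forecaster reasoned that the two methyl groups on C3 would stabilise developing cationic or radical character there. It expected them to weaken the tertiary carbon-oxygen bond too. It thought the fused polycyclic ring would lose less aromatic stabilisation than an isolated benzene ring. The forecaster reasoned that the para hydroxyl group would donate electron density into C4 and the ring, but it was mistaken about C4: the hydroxyl is meta to that carbon and donates to C1 and C8 instead. It expected the electron-withdrawing imide to make the aryloxy fragment a better leaving partner. The forecaster concluded that these features should bring the barrier down.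

On the lengths, the forecaster pictured a dissociative transition state. It expected the tertiary carbon to let C3-O10 stretch far. The forecaster reasoned that the aromatic carbon C4 would be a reluctant nucleophile, and that C6-C4 would stay long.

Now the calculation. A neural network potential named OrbMol v2 yielded the energies and coordinates. Counting starts at the minimum on the reactant side, with gas-phase electronic energy.

The step costs a 30.8 kcal/mol barrier. The blind guess of 26.0 kcal/mol for the barrier lies 4.8 kcal/mol under the calculated value. A single initial conformer underlies the barrier.

For the two sides of the step, next comes a reaction energy of -2.9 kcal/mol between the minima at either end.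

Then the bonds. The Wiberg bond orders were taken from GFN2-xTB. For the two drawn changes the calculation gives C6-C4 with a bond order of 0.34 at the saddle and C3-O10 with a bond order of 0.28. Around the ring come C8-C4 with a bond order of 1.22, C4-C1 with a bond order of 1.23 and O10-C8 with a bond order of 1.47. The allyl part shows C2-C3 with a bond order of 1.38 and C6-C2 with a bond order of 1.50.

Take the carbon-oxygen bond: the optimised structures have C3-O10 measuring 1.46 Å in the path's first minimum and C3-O10 at 2.08 Å at the transition state. The forecast of 2.35 Å for C3-O10 is 0.27 Å longer than the calculated value.

The new carbon-carbon bond comes out with a C6-C4 separation of 1.55 Å at the path's product end and C6-C4 at 2.17 Å at the transition state. The forecast of 2.50 Å for C6-C4 is 0.33 Å longer than the calculated value. The potential approximates ωB97M-V in def2-TZVPD. To match DFT on like steps, the energy of the saddle point was lowered by three tenths of a kcal/mol.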